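The one bond to make in `C/[CH:9]=[CH:4]/[CH:7]=[CH:8]\[C:6](C1OCCO1)=[C:5]=O>>C[C@@H:9]1[CH:4]=[CH:7][CH:8]=[C:6](C2OCCO2)[C:5]1=O` is C5-C9, and the drawing marks none for breaking. C5 and C9 are the two ends of the reacting chain. As drawn, from left to right, this step is a six-electron ring closure of a dienylketene to a cyclohexa-2,4-dienone. Reading along the reactant from the methyl end, C9 carries the methyl group and one hydrogen and is double-bonded to C4; C4 is joined by a single bond to C7, C7 is double-bonded to C8, and C8 is joined by a single bond to C6. As drawn, C8-C7 has C4 and C6 on the same side, and C4-C9 has the methyl group and C7 on opposite sides. C6 is double-bonded to C5, and C5 to the ketene oxygen. C6 also carries a dioxolane ring, attached through the ring carbon between its two oxygens. As C5-C9 closes, C4-C9 drops to a single bond, C7-C4 rises to a double bond, C8-C7 drops to a single bond, C6-C8 rises to a double bond and C5-C6 drops to a single bond. The product has a new six-membered carbon ring in which C5 is a ketone carbon and C9 is a stereocentre bearing the methyl group and one hydrogen. Geometries from B3LYP-D3(BJ)/def2-SVP; on them electronic energies in the gas phase, barriers from the reactant at its lowest located minimum. The barrier of this step: 13.4 kcal/mol at M06-2X/def2-TZVP; 12.9 kcal/mol at ωB97M-V/def2-TZVP; the move, -0.5 kcal/mol. Its class, 115 steps computed alike, has a median of -0.7 kcal/mol for that change, with eight of ten from -1.1 kcal/mol to -0.4 kcal/mol: this step lies inside that span. The barrier at ωB97M-V/def2-TZVP of a next step computed alike is estimated by its barrier at M06-2X/def2-TZVP with the class's median added, give or take 0.4 kcal/mol: in the class itself that held for eight of ten or more of the steps. Left as it stands, this step's 13.4 kcal/mol at M06-2X/def2-TZVP lies 0.5 kcal/mol from its barrier at ωB97M-V/def2-TZVP; the sum with the median, 12.7 kcal/mol, is 0.2 kcal/mol off, within the allowance. This step does not belong to the 115 steps counted.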